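Read from `CC(=O)c1ccc([C:4]#[N+:3][CH-:1][C:8](C)=[CH2:5])cc1>>CC(=O)c1ccc([C:4]2=[N:3][CH:1]=[C:8](C)[CH2:5]2)cc1`, the one bond to be made is C4-C5, and the drawing breaks no bond outright. The step drawn here, read from left to right, is a 1,5-electrocyclisation of a C-vinyl nitrile ylide.

What does the reactant offer at its reacting atoms? They form an open chain of five: C4, N3, C1, C8 and C5. C4 is a nitrile carbon, triple-bonded to N3 and carrying a benzene ring whose opposite ring position bears an acetyl group. N3 carries the formal positive charge and is singly bonded to C1. C1 is a carbon with one hydrogen and the formal negative charge. C8 bears a methyl group and is double-bonded to C5, a methylene end with two hydrogens.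

Which atoms meet? C4 and C5 are the two ends of that chain, and the bond between them closes the ring.

What becomes of the bonds inside the chain? C4-N3 goes from a triple bond to a double bond. C8-C5 drops to a single bond. C1-C8 rises to a double bond.

What is new in the product? The structure `CC(=O)c1ccc([C:4]2=[N:3][CH:1]=[C:8](C)[CH2:5]2)cc1` has a five-membered ring containing one nitrogen, and it carries no formal charges. C5 now stands as a ring methylene joined to C4 and C8.

Electronic energies in the gas phase, barriers from the reactant at its lowest located minimum; both levels on geometries from B3LYP-D3(BJ)/def2-SVP. The barrier of this step: 12.7 kcal/mol at B3LYP-D3(BJ)/def2-SVP; 10.6 kcal/mol at ωB97M-V/def2-TZVP; the move, -2.1 kcal/mol. The class's own record, 73 steps computed alike: a median move of -2.7 kcal/mol, eight of ten from -3.4 kcal/mol to -2.1 kcal/mol: this step lies at the upper edge of that span. The barrier at B3LYP-D3(BJ)/def2-SVP with the class's median added came within 0.7 kcal/mol of the barrier at ωB97M-V/def2-TZVP in eight of ten or more of these steps: allow for as much on a next step of the class. This step's own two misses: 2.1 kcal/mol with nothing added, 0.6 kcal/mol with the median added (10.0 kcal/mol against 10.6 kcal/mol); the second is within the allowance. This step belongs to the 73 steps counted.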